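`COC(=O)[c:9]1[n:5][n:2][cH:8][n:6][n:1]1.Br[C:7]#[CH:10]`

A methyl ester group sits on C9 and a hydrogen on C8 of the ring in `COC(=O)[c:9]1[n:5][n:2][cH:8][n:6][n:1]1.Br[C:7]#[CH:10]>>COC(=O)[C@:9]12[N:5]=[N:2][C@H:8]([N:6]=[N:1]1)[C:7](Br)=[CH:10]2`, while a bromine sits on C7 and a hydrogen on C10 of the alkyne.

The step drawn here, read from left to right, is a Diels-Alder reaction of an azine with an alkyne.

Which molecules stand on each side? On the left is a tetrazine, a ring of four nitrogens and two carbons, in which C9 lies between N1 and N5 and C8 lies between N2 and N6. Its partner is bromoacetylene, with C7 and C10 joined by a triple bond. On the right is one bicyclic molecule, in which C9 and C8 are joined by three bridges of two atoms each: N5-N2, N1-N6 and C10-C7.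

Which bonds are new? Two bonds form, C9-C10 and C8-C7. Each joins a ring carbon of the tetrazine to a carbon of the alkyne.

Which bonds are gone? No bond is drawn as breaking, and no atom leaves. C9-N1, C9-N5, C8-N2 and C8-N6 each drop to a single bond. N1-N6 and N5-N2 each rise to a double bond. C10-C7 goes from a triple bond to a double bond.

Reaction energies are differences between the separate, relaxed molecules of the two sides; both levels are run on one set of geometries, from B3LYP-D3(BJ)/def2-SVP; the energies are electronic, in the gas phase.

This step's reaction energy is -45.4 kcal/mol at M06-2X/def2-TZVP and -48.7 kcal/mol at ωB97M-V/def2-TZVP; the shift is -3.3 kcal/mol.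

In this class, with 182 steps counted, the same change of level shifts the reaction energy by -3.1 kcal/mol in the median, by -4.0 kcal/mol to -2.2 kcal/mol in eight of ten; this step is among those counted and lies inside that span.

For a further step of this class, the class's rule gives that step's reaction energy at ωB97M-V/def2-TZVP as the one at M06-2X/def2-TZVP less 3.1 kcal/mol, allowing 0.9 kcal/mol, that span's farthest reach from its median; such a margin covers the move from one level to the other and says nothing of the error left at the second.

This step by the rule: -45.4 kcal/mol less 3.1 kcal/mol comes to -48.5 kcal/mol; at ωB97M-V/def2-TZVP the calculation gives -48.7 kcal/mol; the two values lie 0.2 kcal/mol apart, inside the margin; if the 3.1 kcal/mol is left out, the gap comes to 3.3 kcal/mol.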